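Let us start with what the forecaster could see, and what not. It could see the drawn structures, the list of bonds that change, and the question asked. It saw nothing of the calculation. You are in the same position for the next few minutes, so look at the reactant with me: `C=[CH:4][CH:3](O)[CH:6](N)[CH:7]=O`. C4 is the inner carbon of a vinyl group. C3 bears a hydroxyl group, C6 bears an amino group, and C7 is the carbon of a formyl group. The chain runs from C4 to C3 to C6 to C7.

What has to happen? The products are `N/[CH:6]=[CH:3]/O` and `C=[CH:4][CH:7]=O`. C3-C4 breaks, C6-C7 breaks, and C7-C4 forms. C3-C6 rises to a double bond. The formyl carbon leaves one end of the chain and attaches to the vinyl carbon at the other end, and the middle of the chain departs as its own molecule. The reacting atoms C4, C3, C6 and C7 form a ring of four atoms at the transition state.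

Now the reasoning from the structures alone. The forecaster pictured a four-centre exchange of bonds, with the formyl carbon swinging across from C6 to C4. It reasoned that such a cyclic process should carry a high intrinsic barrier. Several groups were expected to temper that. The forecaster mistook the bond to C4, which is vinylic, for an allylic one, and on that premise argued that the carbon left behind would be stabilised by conjugation. It thought that the lone pairs on oxygen and nitrogen would push electron density into the new double bond, and that this polarisation should bring the barrier down from that of an unsubstituted case. The forecaster assumed that bond making and bond breaking would be roughly balanced and that the reaction energy would be small, so it guessed a central transition state. For the lengths, it expected C6-C7 to be clearly stretched at the saddle point, and it expected the incoming C7-C4 contact to be somewhat longer still.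

Then to the optimised structures. Where does the new bond stand at the saddle point? The geometry has C7-C4 at 1.66 Å at the transition state. On that distance, the forecast of 2.25 Å for C7-C4 is 0.59 Å longer than the calculated value. And the bond that holds the formyl carbon to C6? It starts with C6-C7 at 1.52 Å at the reactant end of the path, and the saddle point shows C6-C7 at 1.59 Å at the transition state. The forecast of 2.10 Å for C6-C7 is 0.51 Å longer than the calculated value. The third bond of the set is the vinylic one, and here C3-C4 at the transition state, 2.07 Å, is longer than C7-C4, 1.66 Å.

How far has each bond come? A word on terms before we count: by bond order is meant the Wiberg bond order in the IAO basis, by charge the IAO charge, at B3LYP-D3(BJ)/def2-SVP. With that settled, C7-C4 has made 71% of its change in bond order at the transition state, and C3-C4 has made 64% of its change in bond order. For the formyl carbon's old bond, C6-C7 has made 14% of its change in bond order. Which motion carries the molecule over the top? The saddle point has a single imaginary frequency of 494i cm-1, and in it C3-C4 makes up 59% of the stretching of the three forming and breaking bonds in the imaginary mode. As for the sequence, along the path C6-C7 lags behind C3-C4, and the path runs in one stage. You may now ask where the saddle point sits between the two ends. Across the set, on average the three forming and breaking bonds stand at 49% of their change in bond order at the transition state. On this question of position, the blind forecast that the transition state would be central holds: the transition state is central.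

Finally the energies, and you need the convention for them: the level is ωB97M-V/def2-TZVP//B3LYP-D3(BJ)/def2-SVP in the gas phase and the energies are given in electronic energy, unless something else is named; a barrier is counted from the minimum at the reactant end of the path. What does the fragmentation cost between its two ends? The calculation finds a reaction energy in electronic energy between the minima at the two ends of the path at ωB97M-V/def2-TZVP//B3LYP-D3(BJ)/def2-SVP in the gas phase that comes to 22.5 kcal/mol. At this level, and between these minima, the reaction energy is larger than the forecaster assumed. How high is the climb to the four-membered ring of reacting atoms? The geometry level itself yields a barrier in electronic energy above the minimum at the reactant end of the path at B3LYP-D3(BJ)/def2-SVP in the gas phase that comes to 73.5 kcal/mol. A second functional returns a barrier in electronic energy above the minimum at the reactant end of the path at M06-2X/def2-TZVP//B3LYP-D3(BJ)/def2-SVP in the gas phase that comes to 76.4 kcal/mol. The reference treatment arrives at a barrier in electronic energy above the minimum at the reactant end of the path at ωB97M-V/def2-TZVP//B3LYP-D3(BJ)/def2-SVP in the gas phase that comes to 76.5 kcal/mol. Regarding that height, the blind forecast of 50.0 kcal/mol for the barrier in electronic energy above the minimum at the reactant end of the path at ωB97M-V/def2-TZVP//B3LYP-D3(BJ)/def2-SVP in the gas phase lies 26.5 kcal/mol under the calculated value.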